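Two bonds are at stake in `COC/[CH:2]=[CH:7]\[CH2:6][N:1]=[N+:9]=[N-:4]>>COC[C@H:2]([CH:7]=[CH2:6])[N:4]=[N+:9]=[N-:1]`: N4-C2 has to form and N1-C6 has to break. The step drawn here, read from left to right, is a [3,3]-sigmatropic shift of an allylic azide (Winstein rearrangement).

Now read the labels along the chain. You see N1 on the methylene carbon C6, and C6 joined to C7, which is doubly bonded to C2. C2 carries one hydrogen and the methoxymethyl group. The azide runs N1, N9, N4, with N4 at its free end. On the right-hand side, N1 is the free end and N4 is bonded to C2. What happens to the carbon chain? C6-C7 rises to a double bond and C7-C2 drops to a single bond, so the double bond has moved along the chain. Notice where the substituent stands: on C2, the carbon that receives the nitrogen, while C6, the carbon that gives it up, bears hydrogens alone.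

So what is open? How long are the two bonds at the saddle point, how far has each one changed there, and how high is the climb?

Begin on the left with an N1-C6 distance of 1.48 Å at the reactant end of the path. The optimised saddle point has 2.10 Å for N4-C2 and 2.08 Å for N1-C6 at the transition state. On the right you arrive at an N4-C2 distance of 1.49 Å at the product end of the path.

And the bond orders? The bond orders are of Wiberg's kind, in the IAO basis and the charges are IAO charges, at B3LYP-D3(BJ)/def2-SVP. At the saddle point you read an N4-C2 bond order of 0.35 at the transition state and an N1-C6 bond order of 0.38. N4-C2 has covered 38% of the way to its product bond order, and N1-C6 has covered 60% of the way to its product bond order. The two forming and breaking bonds have made 49% of their change in bond order on average.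

Where does that place the saddle point between reactant and product? The transition state is central.

What about the atoms in between? In the carbon chain the structure shows a C6-C7 bond order of 1.47 at the transition state and a C7-C2 bond order of 1.43. In the azide it shows an N9-N4 bond order of 1.90 and an N1-N9 bond order of 1.89.

What motion carries the molecule across? The saddle point has a single imaginary frequency of 328i cm-1. N4-C2 makes up 46% of the stretching of the two forming and breaking bonds in the imaginary mode, and N1-C6 makes up 54% of the stretching of the two forming and breaking bonds in the imaginary mode.

Is there a stop on the way? The path has a single stage.

Now for the climb. Note the convention: unless something else is named, an energy here is an electronic energy with zero-point energy at ωB97M-V/def2-TZVP on geometries from B3LYP-D3(BJ)/def2-SVP in the gas phase and a barrier is counted from the minimum at the reactant end of the path. For this step the calculation gives a barrier of 25.5 kcal/mol in electronic energy with zero-point energy above the minimum at the reactant end of the path at ωB97M-V/def2-TZVP//B3LYP-D3(BJ)/def2-SVP in the gas phase.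

And where does the step end? The computed path closes with a reaction energy of 1.5 kcal/mol in electronic energy with zero-point energy between the minima at the two ends of the path at ωB97M-V/def2-TZVP//B3LYP-D3(BJ)/def2-SVP in the gas phase.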